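Question: for the step `C=[C:4]([O:5]C)/[C:9](O)=[CH:2]\N>>C=[C:4]=[C:9](O)[C@H:2](N)[O:5]C`, how high is the barrier, how long are the two partial bonds to oxygen at the saddle point, and where along the path does that saddle point lie?

The forecaster pictured the methoxy oxygen O5 sliding from C4 to C2 in a single motion. It reasoned that a shift of this kind across three carbon atoms should be costly when orbitals alone have to carry it. The forecaster argued that the substituents should soften the cost. It pictured the carbon fragment left by the departing oxygen as cationic and spread over C4, C9 and C2. The forecaster thought that the amino group on C2 and the hydroxyl group on C9 would stabilise this fragment, but it was probably mistaken about the hydroxyl group, which stands on the middle carbon and cannot take up the charge by resonance. The oxygen was expected to carry negative charge with nowhere to spread it but its own methyl group. The forecaster reasoned that such a separation of charge would be poorly compensated without a surrounding medium, so it expected the barrier to stay well above that of ordinary pericyclic steps. For the geometry, the forecaster assumed that the oxygen would stand midway between its two carbon partners, so that both partial bonds should be long and alike. It guessed that the bond to C2 would be the slightly longer one, since C2 was thought to be the better cationic centre and to need less bonding from the oxygen. The forecaster judged that the step should be roughly thermoneutral, so it expected a central transition state.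

Now the structures and the calculation. In the reactant `C=[C:4]([O:5]C)/[C:9](O)=[CH:2]\N` the methoxy group stands on C4, and C4 is joined through C9 to C2, which bears the amino group. In the product `C=[C:4]=[C:9](O)[C@H:2](N)[O:5]C` the methoxy group stands on C2 beside the amino group. C2-O5 forms and C4-O5 breaks, C9-C2 drops to a single bond, and C9-C4 rises to a double bond. At the saddle point the reacting atoms C2, C9, C4 and O5 form a ring of four atoms, and the path runs in one stage.

The energy comes next, and its convention must be fixed: the level is M06-2X/def2-TZVP//B3LYP-D3(BJ)/def2-SVP in the gas phase and the energies are given in electronic energy, unless something else is named; a barrier is counted from the minimum at the reactant end of the path. The climb from the reactant comes out as a 79.9 kcal/mol barrier in electronic energy above the minimum at the reactant end of the path at M06-2X/def2-TZVP//B3LYP-D3(BJ)/def2-SVP in the gas phase. The blind forecast of 39.0 kcal/mol for the barrier in electronic energy above the minimum at the reactant end of the path at M06-2X/def2-TZVP//B3LYP-D3(BJ)/def2-SVP in the gas phase came out 40.9 kcal/mol too low.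

Next come the two bonds to oxygen. The optimised saddle point has a C2-O5 distance of 2.01 Å at the transition state. On that length, the forecast of 2.05 Å for C2-O5 came out 0.04 Å too long, which counts as a hit. The other bond starts from a C4-O5 distance of 1.37 Å at the reactant end of the path and the saddle point shows a C4-O5 distance of 1.79 Å at the transition state. The forecast of 1.98 Å for C4-O5 came out 0.19 Å too long.

The remaining question is where the saddle point lies, and for this bond orders are Wiberg bond orders in the IAO basis and charges are IAO charges, at B3LYP-D3(BJ)/def2-SVP. In the calculation, C2-O5 stands at 40% of its change in bond order at the transition state, and C4-O5 stands at 54% of its change in bond order. Over the pair, on average the two forming and breaking bonds stand at 47% of their change in bond order. As to the position, the blind forecast that the transition state would be central holds: the saddle point is central.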